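`CC(C)(C)[N:4]=[N+:7]=[N-:3].C[C:6]#[C:9]Br`

Before quoting any barrier, ask what exactly is being crossed. The bonds change in a ring of five atoms: N4, N7 and N3 of the azide `CC(C)(C)[N:4]=[N+:7]=[N-:3]`, and C6 and C9 of the alkyne `C[C:6]#[C:9]Br`. N4 carries the tert-butyl group, C6 a methyl group, C9 the bromine atom. N4-C6 forms and N3-C9 forms, and the ring of the product `Cc1c(Br)nnn1C(C)(C)C` closes. The whole step is `CC(C)(C)[N:4]=[N+:7]=[N-:3].C[C:6]#[C:9]Br>>CC(C)(C)[n:4]1[n:7][n:3][c:9](Br)[c:6]1C`.

How high is the saddle point? That question is incomplete until one says which kind of energy is meant and from where the climb is counted. In what comes next, the level is ωB97M-V/def2-TZVP//B3LYP-D3(BJ)/def2-SVP in the gas phase and the energies are given in electronic energy, unless something else is named; a barrier is counted from the separated molecules.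

With that fixed, the calculation finds a barrier of 22.8 kcal/mol in electronic energy above the separated molecules at ωB97M-V/def2-TZVP//B3LYP-D3(BJ)/def2-SVP in the gas phase. This is the bare number, nuclei at rest. What does vibration at absolute zero do to it? Here going from electronic energy to electronic energy with zero-point energy at B3LYP-D3(BJ)/def2-SVP in the gas phase moves the barrier, counted from the separated molecules, by 0.8 kcal/mol, which counts as about the same. The result is a barrier of 23.6 kcal/mol in electronic energy with zero-point energy above the separated molecules at ωB97M-V/def2-TZVP//B3LYP-D3(BJ)/def2-SVP in the gas phase.

What happens once thermal energy is included? At this stage going from electronic energy to enthalpy at B3LYP-D3(BJ)/def2-SVP in the gas phase moves the barrier, counted from the separated molecules, by 0.4 kcal/mol, which counts as about the same. The computed value is a barrier of 23.1 kcal/mol in enthalpy above the separated molecules at ωB97M-V/def2-TZVP//B3LYP-D3(BJ)/def2-SVP in the gas phase.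

Two molecules become one species at the saddle point; what does the free energy say? As for the size of the step, going from electronic energy to free energy (harmonic, 1 atm) at B3LYP-D3(BJ)/def2-SVP in the gas phase raises the barrier, counted from the separated molecules, by 12.2 kcal/mol.

How much of that rests on the way the softest vibrations are handled? With the other treatment, going from electronic energy to free energy (low modes after Grimme, 1 atm) at B3LYP-D3(BJ)/def2-SVP in the gas phase raises the barrier, counted from the separated molecules, by 13.0 kcal/mol. That leaves a barrier of 35.8 kcal/mol in free energy (low modes after Grimme, 1 atm) above the separated molecules at ωB97M-V/def2-TZVP//B3LYP-D3(BJ)/def2-SVP in the gas phase.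

One further thing has to be known: the standard state. For a free energy of dissolved species the standard state is a fixed reference concentration of each species, in place of the fixed reference pressure used for a gas. What does the change of reference do here? In the harmonic treatment, going from electronic energy to free energy (harmonic, 1 M) at B3LYP-D3(BJ)/def2-SVP in the gas phase raises the barrier, counted from the separated molecules, by 10.3 kcal/mol, and the saddle point then has a barrier of 33.1 kcal/mol in free energy (harmonic, 1 M) above the separated molecules at ωB97M-V/def2-TZVP//B3LYP-D3(BJ)/def2-SVP in the gas phase. Combined with the alternative handling of low modes, one obtains a barrier of 33.9 kcal/mol in free energy (low modes after Grimme, 1 M) above the separated molecules at ωB97M-V/def2-TZVP//B3LYP-D3(BJ)/def2-SVP in the gas phase.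

Which free energy stands beside the bare number as the plain default? For the same saddle point it is a barrier of 35.0 kcal/mol in free energy (harmonic, 1 atm) above the separated molecules at ωB97M-V/def2-TZVP//B3LYP-D3(BJ)/def2-SVP in the gas phase.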